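What can be read off the drawings before any energy is asked for? The diene `[CH2:4]=[CH:5][C:2](=[CH2:9])CCC` carries a propyl group on C2, an inner carbon, and both its ends, C4 and C9, are plain methylene groups. The alkene `N#C/[CH:7]=[CH:1]/Cl` has a chlorine on C1 and a cyano group on C7, on opposite sides of the double bond. C4-C1 forms and C9-C7 forms, and the product `CCC[C:2]1=[CH:5][CH2:4][C@@H:1](Cl)[C@H:7](C#N)[CH2:9]1` is a cyclohexene. C5-C2 rises to a double bond, while C4-C5, C2-C9 and C1-C7 each drop to a single bond. At the saddle point the reacting atoms form a ring of six, in the exo shape.

How high would one place the climb from these drawings alone? The forecaster reasoned that both new bonds close in one step with no intermediate. It reasoned that the cyano group pulls electron density from the alkene and should be the main help to the reaction. The chlorine was expected to help little. The forecaster judged that the propyl group would make the diene only a slightly better donor. The orientation drawn, and the exo shape, were expected to add something to the barrier. For the reaction energy, the forecaster argued that two pi bonds are traded for two sigma bonds, and that the substituents should change this little.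

Which number is meant by the barrier? A convention has to come first: unless something else is named, an energy here is an electronic energy at ωB97M-V/def2-TZVP on geometries from B3LYP-D3(BJ)/def2-SVP in the gas phase, and a barrier is counted from the separated molecules. In these terms the calculation gives a barrier of 19.2 kcal/mol in electronic energy above the separated molecules at ωB97M-V/def2-TZVP//B3LYP-D3(BJ)/def2-SVP in the gas phase. On that height, the blind forecast of 19.0 kcal/mol for the barrier in electronic energy above the separated molecules at ωB97M-V/def2-TZVP//B3LYP-D3(BJ)/def2-SVP in the gas phase lies 0.2 kcal/mol under the calculated value and counts as a hit. The other side of the step comes out as a reaction energy of -50.9 kcal/mol in electronic energy between the separate, relaxed molecules of the two sides at ωB97M-V/def2-TZVP//B3LYP-D3(BJ)/def2-SVP in the gas phase. The blind forecast of -39.0 kcal/mol for the reaction energy in electronic energy between the separate, relaxed molecules of the two sides at ωB97M-V/def2-TZVP//B3LYP-D3(BJ)/def2-SVP in the gas phase lies 11.9 kcal/mol over the calculated value.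

What does the kind of energy do to the same saddle point? With vibrations included, going from electronic energy to electronic energy with zero-point energy at B3LYP-D3(BJ)/def2-SVP in the gas phase raises the barrier, counted from the separated molecules, by 1.5 kcal/mol. Next, going from electronic energy to enthalpy at B3LYP-D3(BJ)/def2-SVP in the gas phase moves the barrier, counted from the separated molecules, by 0.8 kcal/mol, which counts as about the same. The free energy is a different matter: the computed value is a barrier of 34.3 kcal/mol in free energy (low modes after Grimme, 1 atm) above the separated molecules at ωB97M-V/def2-TZVP//B3LYP-D3(BJ)/def2-SVP in the gas phase. The standard state of a free energy says at which pressure or concentration each species is taken, and for dissolved species the usual choice is a fixed molar concentration. On the molar standard state one finds a barrier of 32.4 kcal/mol in free energy (low modes after Grimme, 1 M) above the separated molecules at ωB97M-V/def2-TZVP//B3LYP-D3(BJ)/def2-SVP in the gas phase.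

And from where is the count started? The two partners can first form a complex, and from that zero the climb is a barrier of 22.5 kcal/mol in electronic energy above the complex of the two partners at ωB97M-V/def2-TZVP//B3LYP-D3(BJ)/def2-SVP in the gas phase.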